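`[H]/N=[CH:4]\[O:6][NH:1]O`

In the reactant C4 carries one hydrogen and a double bond to a nitrogen with its own hydrogen, N1 carries one hydrogen and a hydroxyl group, and O6 stands between them as the link from C4 to N1: `[H]/N=[CH:4]\[O:6][NH:1]O>>[H]/N=[CH:4]\[N@@H+:1](O)[O-:6]`. A carbon-nitrogen bond forms and a carbon-oxygen bond breaks: this pattern the step shares with the other members of its class, steps that start from one molecule, all from two public data sets, all recomputed alike. Of a structure only the changing bonds, and which of them have an atom in common, decide on membership; 10 non-hydrogen atoms is the largest member's size. Both C4 and N1 are neutral as drawn, and the chain has no ring. C4 and N1 have no bond between them in the reactant, and each is bonded to O6. The step takes C4 from O6 to N1 within one molecule: the new bond N1-C4 forms and C4-O6 breaks, so the carbon ends on the nitrogen of the link that held it through the oxygen. At the saddle point C4, N1 and O6 make up a ring of three atoms. In the product N1 bears four groups, namely C4, O6, the hydroxyl group and its hydrogen, with a formal positive charge. O6 is now a terminal oxygen bonded to N1 alone, with a formal negative charge, and the two charges cancel in a neutral molecule. Gas phase, electronic energies, barriers from the minimum at the reactant end of the path; the geometries come from B3LYP-D3(BJ)/def2-SVP. From B3LYP-D3(BJ)/def2-SVP to ωB97M-V/def2-TZVP this step's barrier goes from 49.0 kcal/mol to 48.1 kcal/mol: by -0.9 kcal/mol. Its class, 120 steps computed alike, has a median of -0.6 kcal/mol for that change, with eight of ten from -2.1 kcal/mol to +3.6 kcal/mol: this step lies inside that span. The class moves by -0.6 kcal/mol in the median, by less than its allowance; on a single step the median may help or not; for a next step computed alike expect the barrier at ωB97M-V/def2-TZVP within 4.2 kcal/mol of its barrier at B3LYP-D3(BJ)/def2-SVP plus the class's median: eight of ten or more of the counted steps lay inside. 0.9 kcal/mol is this step's miss with nothing added, 0.3 kcal/mol its miss with the median added (49.0 kcal/mol gives 48.4 kcal/mol, against 48.1 kcal/mol at ωB97M-V/def2-TZVP); the second is within the allowance. This step is itself among the 120 steps counted.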